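Let us begin with the frontier orbitals of the two molecules on the board. The board shows `FC(F)(F)c1cccc(C[C:3]#[CH:9])c1.C[B:7](Cl)[Cl:4]>>C[B:7](Cl)/[CH:9]=[C:3](/Cc1cccc(C(F)(F)F)c1)[Cl:4]`. Partner A is `[CH:9]#[C:3]Cc1cccc(C(F)(F)F)c1`, which bears C3 and C9, and partner B is `C[B:7](Cl)[Cl:4]`, which bears Cl4 and B7. We read off the HOMO of partner A at -7.2 eV at B3LYP-D3(BJ)/def2-SVP and the LUMO of partner A at -1.1 eV at B3LYP-D3(BJ)/def2-SVP. Across from them stand the HOMO of partner B at -8.4 eV at B3LYP-D3(BJ)/def2-SVP and the LUMO of partner B at -1.1 eV at B3LYP-D3(BJ)/def2-SVP. Which way do electrons go in this pairing? Setting the two crossings side by side, the gap from the HOMO of partner A to the LUMO of partner B at B3LYP-D3(BJ)/def2-SVP, 6.1 eV, is smaller than the gap from the HOMO of partner B to the LUMO of partner A at B3LYP-D3(BJ)/def2-SVP, 7.3 eV.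

The step drawn here, read from left to right, is a haloboration of an alkyne, boron and the halogen adding to one side over four centres.

Now we read the drawing atom by atom. C9 is the terminal alkyne carbon, with its hydrogen. C3 carries a methylene link to the ring with the trifluoromethyl group. B7 bears a methyl group and two chlorines, and one of those chlorines is Cl4. Two bonds form, C9-B7 and C3-Cl4, and one breaks, B7-Cl4. C9-C3 is drawn triple on the left and double on the right. So we have three questions for the board. How far has each bond come at the saddle point? Does charge really travel between the partners there? How high is the climb, and where does the step end?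

The bond orders are of Wiberg's kind, in the IAO basis and the charges are IAO charges, at B3LYP-D3(BJ)/def2-SVP. The optimised saddle point has 1.68 Å for C9-B7 and 2.49 Å for C3-Cl4 and 1.98 Å for B7-Cl4 at the transition state. For the two new bonds, the path ends with C9-B7 at 1.55 Å at the product end of the path and C3-Cl4 at 1.75 Å. The bond that breaks starts from B7-Cl4 at 1.77 Å at the reactant end of the path.

How far has each bond travelled? In the calculation, C9-B7 stands at 65% of its change in bond order at the transition state. For the second new bond, C3-Cl4 stands at 21% of its change in bond order. At the boron, B7-Cl4 stands at 37% of its change in bond order. Comparing the two new bonds, at the transition state, C3-Cl4 is less advanced than C9-B7. Looking at boron's two bonds, at the transition state, C9-B7 is further along than B7-Cl4. Where does this point lie between the two ends? On average the three forming and breaking bonds stand at 41% of their change in bond order at the transition state, and the saddle point is central.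

Which partner gives charge? Partner A has given up 0.35 e of charge at the transition state, and partner B has taken up 0.35 e of charge at the transition state.

Now for the energies. Here the level is ωB97X-D/def2-TZVP//B3LYP-D3(BJ)/def2-SVP in the gas phase, energies are told in electronic energy and a barrier is measured from the complex of the two partners, save where something else is named. How high is the saddle point? The calculation gives a barrier that comes to 22.4 kcal/mol in electronic energy above the complex of the two partners at ωB97X-D/def2-TZVP//B3LYP-D3(BJ)/def2-SVP in the gas phase. What does it cost to bend each partner into shape? The electronic distortion energy of partner A at B3LYP-D3(BJ)/def2-SVP in the gas phase, 17.7 kcal/mol, is smaller than that of partner B, 29.0 kcal/mol. Between the bent partners we find an electronic interaction energy of -36.5 kcal/mol between the two distorted partners at the transition state at B3LYP-D3(BJ)/def2-SVP in the gas phase. And where does the step end? It ends with a reaction energy that comes to -12.3 kcal/mol in electronic energy between the minima at the two ends of the path at ωB97X-D/def2-TZVP//B3LYP-D3(BJ)/def2-SVP in the gas phase.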